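Take the reaction as drawn: `COC(=O)C[N:6]=[N+:9]=[N-:7].CC(=O)O[CH:8]=[CH2:1]>>COC(=O)C[N:6]1[N:9]=[N:7][C@H:8](OC(C)=O)[CH2:1]1`. On the azide, N6 carries a methylene group, and that methylene carries the methyl ester group. On the alkene, C8 carries the oxygen of the acetate group, while C1 is a methylene end bearing only hydrogens. The drawing pairs N6 with C1 and N7 with C8, so a ring of five atoms closes: N6, N9, N7, C8 and C1. The new bonds N6-C1 and N7-C8 form, N6-N9 drops to a single bond, and C1-C8 drops to a single bond. As drawn, from left to right, this step is a 1,3-dipolar cycloaddition of an azide to an alkene.

How high is the saddle point between these two ends? Before that question has an answer, two more have to be settled: which kind of energy is meant, and where does the count begin?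

One convention comes first: unless the sentence names something else, read every energy as electronic energy at ωB97M-V/def2-TZVP on geometries from B3LYP-D3(BJ)/def2-SVP in the gas phase and every barrier as measured from the separated molecules. On that convention, the calculation finds a barrier of 21.9 kcal/mol above the separated molecules, in electronic energy at ωB97M-V/def2-TZVP//B3LYP-D3(BJ)/def2-SVP in the gas phase.

Is that the whole of the matter? Add zero-point energy, and the step has a barrier of 23.6 kcal/mol above the separated molecules, in electronic energy with zero-point energy at ωB97M-V/def2-TZVP//B3LYP-D3(BJ)/def2-SVP in the gas phase. What of enthalpy? Here the same saddle point carries a barrier of 22.6 kcal/mol above the separated molecules, in enthalpy at ωB97M-V/def2-TZVP//B3LYP-D3(BJ)/def2-SVP in the gas phase. And free energy? The step now stands at a barrier of 38.1 kcal/mol above the separated molecules, in free energy (harmonic, 1 atm) at ωB97M-V/def2-TZVP//B3LYP-D3(BJ)/def2-SVP in the gas phase. Does the handling of the low modes change that figure? Treating them after Grimme, the calculation arrives at a barrier of 38.4 kcal/mol above the separated molecules, in free energy (low modes after Grimme, 1 atm) at ωB97M-V/def2-TZVP//B3LYP-D3(BJ)/def2-SVP in the gas phase.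

One choice remains inside the free energy. The standard state of a free energy for dissolved molecules is the reference concentration to which each species is referred, written in moles per litre. On that footing, the step has a barrier of 36.2 kcal/mol above the separated molecules, in free energy (harmonic, 1 M) at ωB97M-V/def2-TZVP//B3LYP-D3(BJ)/def2-SVP in the gas phase. With the low modes after Grimme, the same state gives a barrier of 36.5 kcal/mol above the separated molecules, in free energy (low modes after Grimme, 1 M) at ωB97M-V/def2-TZVP//B3LYP-D3(BJ)/def2-SVP in the gas phase.

So far the count has begun from molecules apart. What if it begins where the path itself begins, at the minimum in which the two partners already lie together? From that complex, the calculation finds a barrier of 25.0 kcal/mol above the complex of the two partners, in electronic energy at ωB97M-V/def2-TZVP//B3LYP-D3(BJ)/def2-SVP in the gas phase. The molar free energy on this zero brings a barrier of 28.5 kcal/mol above the complex of the two partners, in free energy (harmonic, 1 M) at ωB97M-V/def2-TZVP//B3LYP-D3(BJ)/def2-SVP in the gas phase. How far apart do the two zeros lie? Counted from the complex of the two partners the barrier in electronic energy at B3LYP-D3(BJ)/def2-SVP in the gas phase is 7.3 kcal/mol higher than counted from the separated molecules. Keep basis-set superposition in mind: with a double-zeta basis, partners that sit close use each other's basis functions, so the complex and the saddle point both come out a few kcal/mol too low relative to the separated molecules.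

Where does the step lead, once the ring is closed? The step shows a reaction energy of -17.7 kcal/mol between the minima at the two ends of the path, in electronic energy at B3LYP-D3(BJ)/def2-SVP in the gas phase. The path has a reaction energy of -23.6 kcal/mol between the minima at the two ends of the path, in electronic energy at ωB97M-V/def2-TZVP//B3LYP-D3(BJ)/def2-SVP in the gas phase.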